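Which bonds change in this sulfonium ylide, and what margin does a further step of its class need on its barrier? In `COC[CH2:2][CH2:4][S@@+:1](C)[CH2-:7]` the sulfur S1 bears a formal positive charge and three carbons: a methyl group, the methylene C7 with a formal negative charge, and the methylene C4. C4 is joined to C2, which carries a methoxymethyl group and the hydrogen H2 beside a second hydrogen. As drawn, the reaction is `COC[CH2:2][CH2:4][S@@+:1](C)[CH2-:7]>>C[S:1][CH3:7].COC[CH:2]=[CH2:4]`. The step drawn here, read from left to right, is an alpha',beta elimination of a free sulfonium ylide over five centres, the ylide carbon taking the beta hydrogen, giving an alkene and a sulfide. The H2-C7 bond forms and the H2-C2 bond breaks, and the C4-S1 bond breaks in the same step. C2-C4 rises to a double bond. The sulfide `C[S:1][CH3:7]` has a neutral S1 bearing two methyl groups, C7 now being one of them, and the alkene `[CH2:4]=[CH:2]COC` has the methoxymethyl group on C2. Harmonic frequencies, geometries and energies all come from B3LYP-D3(BJ)/def2-SVP, gas phase; both barriers are heights above the reactant at its lowest located minimum; throughout this class one molecule passes through the saddle point. The zero-point energy is the vibrational energy left at absolute zero; the saddle point's share less the starting point's is added to the electronic barrier. This step's barrier goes from 8.0 kcal/mol in electronic energy to 5.7 kcal/mol with zero-point energy: by -2.3 kcal/mol. The class is counted over 62 steps: their median correction is -2.2 kcal/mol, and four in five of them fall between -2.4 kcal/mol and -1.9 kcal/mol; the step told here lies inside that range. With only the electronic barrier of a further step in hand: take off 2.2 kcal/mol, keep 0.3 kcal/mol as margin; at least four of five counted steps lay inside. 8.0 kcal/mol less 2.2 kcal/mol leaves 5.8 kcal/mol; computed: 5.7 kcal/mol; the gap, 0.1 kcal/mol, lies inside the margin. With the geometries unchanged, a better level, ωB97M-V/def2-TZVP, gives this step an electronic barrier of 15.7 kcal/mol.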